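The first look goes to the drawing: `N[C:7](O)=[O:6].C[CH2:9][C:2](C)(O)[OH:1]>>C[CH2:9][C:7](N)(O)[OH:6].C[C:2](O)=[O:1]`. The forecaster thought at once of an ethyl group passed from one carbon to another. Partner A is `C[CH2:9][C:2](C)(O)[OH:1]`, which bears O1, C2, H1 and C9, and partner B is `N[C:7](=[O:6])O`, which bears O6 and C7. In the drawing, C9-C2 breaks and C7-C9 forms, and O1-H1 breaks and O6-H1 forms. C2-O1 rises to a double bond and C7-O6 drops to a single bond. The atoms C7, C9, C2, O1, H1 and O6 make up the ring of six atoms at the transition state.

The forecaster argued that a saturated carbon was a poor thing to pass across. It reasoned that such a carbon must go through a geometry bonded to two carbons at once. It thought that this carbon could not use a spherical orbital the way hydrogen would. The barrier should therefore stand above that of a proton or hydride moving through the same ring. The amino group on C7 should donate into its carbonyl, which would make C7 a sluggish acceptor and push the barrier up a little further. The forecaster reasoned that the carbonyl gained at C2 and the carbonyl lost at C7 should roughly balance, and it expected no strong pull on the barrier from the overall energy. The forecaster guessed a figure for the barrier from these points. It pictured both carbon-carbon bonds as long and roughly symmetric at the top of the path, and it guessed a length for C9-C2 on that picture. The forecaster judged the proton shift to be the easier part, and it expected that shift to have gone further by the top, with a guessed length for O1-H1 to match. The forecaster concluded that a balanced reaction and a symmetric bridge should place the transition state centrally between reactant and product.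

Now for the calculation. The path runs in one stage, and the saddle point carries a single imaginary frequency of 574i cm-1. The motion over the top belongs to the heavy atoms and the proton in unequal parts. Of the stretching of the four forming and breaking bonds in the imaginary mode, C7-C9 makes up 44%. Of the stretching of the four forming and breaking bonds in the imaginary mode, C9-C2 makes up 38%. Of the stretching of the four forming and breaking bonds in the imaginary mode, O1-H1 makes up 16%. Of the stretching of the four forming and breaking bonds in the imaginary mode, O6-H1 makes up 2%.

Take the bond that has to give way between the carbons. For this bond the optimised structures have a C9-C2 distance of 1.54 Å at the reactant end of the path and a C9-C2 distance of 2.42 Å at the transition state. The forecast of 2.25 Å for C9-C2 is 0.17 Å shorter than the calculated value. The new carbon-carbon contact comes next, with a C7-C9 distance of 2.41 Å and a C7-C9 distance of 1.54 Å at the product end of the path. Then the proton, starting with the bond it leaves, where the calculation has an O1-H1 distance of 0.98 Å at the reactant end of the path and an O1-H1 distance of 1.60 Å at the transition state. The forecast of 1.15 Å for O1-H1 is 0.45 Å shorter than the calculated value. The bond it moves into shows an O6-H1 distance of 1.01 Å and an O6-H1 distance of 0.98 Å at the product end of the path.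

Lengths give one reading of the top of the path. A second reading comes from the bonding. The charges are IAO charges and the bond orders are of Wiberg's kind, in the IAO basis, at B3LYP-D3(BJ)/def2-SVP. The two contacts to the travelling carbon show a C7-C9 bond order of 0.28 at the transition state and a C9-C2 bond order of 0.30. The two contacts to the proton show an O6-H1 bond order of 0.70 and an O1-H1 bond order of 0.15. The carbon-oxygen bonds at the two ends of the ring have a C2-O1 bond order of 1.40 and a C7-O6 bond order of 1.17. How far has each bond come? C9-C2 stands at 69% of its change in bond order, and C7-C9 stands at 30% of its change in bond order. O1-H1 stands at 90% of its change in bond order, and O6-H1 stands at 88% of its change in bond order. On average the four forming and breaking bonds stand at 69% of their change in bond order. The blind forecast that the transition state would be central does not hold: this is a late transition state. For the proton, along the path O1-H1 and O6-H1 change together.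

A chemist also wants to know where the electrons go. Partner B has given up 0.12 e of charge at the transition state, and partner A has taken up 0.12 e of charge at the transition state. Partner A has the HOMO of partner A at -7.6 eV at B3LYP-D3(BJ)/def2-SVP and the LUMO of partner A at 0.8 eV at B3LYP-D3(BJ)/def2-SVP. Partner B has the HOMO of partner B at -7.5 eV at B3LYP-D3(BJ)/def2-SVP and the LUMO of partner B at 1.2 eV at B3LYP-D3(BJ)/def2-SVP. Across the pair, the gap from the HOMO of partner B to the LUMO of partner A at B3LYP-D3(BJ)/def2-SVP, 8.3 eV, is smaller than the gap from the HOMO of partner A to the LUMO of partner B at B3LYP-D3(BJ)/def2-SVP, 8.8 eV.

That leaves the price of the step. Unless something else is named, an energy here is an electronic energy at ωB97M-V/def2-TZVP on geometries from B3LYP-D3(BJ)/def2-SVP in the gas phase, and a barrier is counted from the complex of the two partners. Bending the partners into their shapes at the top is the first item on the bill. Partner A carries an electronic distortion energy of partner A of 143.2 kcal/mol at B3LYP-D3(BJ)/def2-SVP in the gas phase. Partner B carries an electronic distortion energy of partner B of 21.7 kcal/mol at B3LYP-D3(BJ)/def2-SVP in the gas phase. Set against each other, the two have an electronic interaction energy of -105.1 kcal/mol between the two distorted partners at the transition state at B3LYP-D3(BJ)/def2-SVP in the gas phase. For the overall change the calculation has a 9.7 kcal/mol reaction energy in electronic energy between the minima at the two ends of the path at ωB97M-V/def2-TZVP//B3LYP-D3(BJ)/def2-SVP in the gas phase. At this level and between these minima, the reaction lies further uphill than the rough balance that the forecaster expected. The climb itself comes in two figures. One is a barrier in electronic energy above the separated molecules at B3LYP-D3(BJ)/def2-SVP in the gas phase that comes to 59.7 kcal/mol. The other is a barrier in electronic energy above the complex of the two partners at ωB97M-V/def2-TZVP//B3LYP-D3(BJ)/def2-SVP in the gas phase that comes to 83.4 kcal/mol. The blind forecast of 52.0 kcal/mol for the barrier in electronic energy above the complex of the two partners at ωB97M-V/def2-TZVP//B3LYP-D3(BJ)/def2-SVP in the gas phase lies 31.4 kcal/mol under the calculated value.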